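Which bonds change in the step `C/[N+:5]([CH2-:1])=[CH:8]/C#N.N#CC[CH:3]=[CH2:4]>>C[N:5]1[CH2:1][CH2:4][C@@H:3](CC#N)[C@@H:8]1C#N`, what sits at each reacting atom, and what is its barrier? Two bonds have to be made, C8-C3 and C1-C4, and the alkene bond C3-C4 drops to a single bond, as does the N5-C8 double bond. As drawn, from left to right, this step is a 1,3-dipolar cycloaddition of an azomethine ylide to an alkene.

The ylide offers its two carbon ends, C1 and C8, with N5 standing between them. N5 carries a formal positive charge, a methyl group, a single bond to C1 and a double bond to C8. C1 is a methylene end with two hydrogens and a formal negative charge. C8 bears one hydrogen and a cyano group. The second molecule is a terminal alkene. Its methylene end, C4, carries two hydrogens, and its other alkene carbon, C3, bears one hydrogen and a cyanomethyl group. The two molecules are therefore joined end to end: the unsubstituted carbon C1 of the ylide bonds to the unsubstituted carbon C4 of the alkene, and the cyano-bearing carbon C8 bonds to the cyanomethyl-bearing carbon C3. Neither nitrile takes part in the bond changes, and both appear intact in the product. What is new in the product is a neutral five-membered ring of N5, C1, C4, C3 and C8. N5 is now an uncharged ring nitrogen that keeps its methyl group, C1 and C4 are neighbouring ring methylene groups, and C3 and C8 are adjacent stereocentres, each with its own substituent and one hydrogen.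

Gas phase, electronic energies, barriers from the complex of the two partners; the geometries come from B3LYP-D3(BJ)/def2-SVP. At B3LYP-D3(BJ)/def2-SVP the saddle point lies 2.5 kcal/mol below the separated molecules and above the complex to which they first bind, 10.5 kcal/mol below them: the barriers here count from that complex. Keep basis-set superposition in mind: with a double-zeta basis, partners that sit close use each other's basis functions, so the complex and the saddle point both come out a few kcal/mol too low relative to the separated molecules. Between B3LYP-D3(BJ)/def2-SVP and B3LYP-D3(BJ)/def2-TZVP this step's barrier moves by +1.7 kcal/mol: from 8.0 kcal/mol to 9.7 kcal/mol. The class's own record, 308 steps computed alike: a median move of +1.4 kcal/mol, eight of ten from +0.8 kcal/mol to +1.9 kcal/mol: this step lies inside that span. A next step of this class computed alike: its barrier at B3LYP-D3(BJ)/def2-SVP plus the class's median, give or take 0.6 kcal/mol, is what to expect at B3LYP-D3(BJ)/def2-TZVP: it held in eight of ten or more of these steps. For this step too the sum came within the allowance: 9.4 kcal/mol, 0.3 kcal/mol from its barrier at B3LYP-D3(BJ)/def2-TZVP; with nothing added the two barriers lie 1.7 kcal/mol apart; this step is itself among the 308 steps counted.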